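I start at the reactant end, with both molecules intact. One partner is `N[CH-:8][NH+:2]=[CH2:6]`. It has a three-atom chain: C8, then N2, then C6. C8 is drawn with a negative formal charge and bears an amino group. N2 is drawn with a positive formal charge and a double bond to C6. C6 is a terminal methylene. The other partner is `O[CH3:4]`, methanol, and the atoms that matter in it are C4 and one of its hydrogens, H4.

Now the product, `N[CH2:8][NH:2][CH2:6][CH2:4]O`. I compare atom by atom. The former H4 sits on C8 now. C4 is joined to C6. C4 no longer holds H4. That gives me my list. C8-H4 forms. C4-C6 forms. C4-H4 breaks. The formal charges on C8 and N2 are gone in the drawn product, and C6-N2 drops to a single bond.

I count the atoms that take part: C8, N2, C6, C4, H4. They make a ring of five atoms at the transition state. The methanol carbon hands its hydrogen to one end of the chain and bonds to the other end.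

What is open? Where on the path does the transition state lie? How high is it? At that point, which of the two new bonds has come further? Do the bonds change in one go or in separate episodes?

I need conventions first. For the energies, what follows is electronic energy at B3LYP-D3(BJ)/def2-SVP in the gas phase wherever nothing else is named, with each barrier counted from the complex of the two partners. For the bonding measures, the charges are IAO charges and the bond orders are of Wiberg's kind, in the IAO basis.

I go to the start of the stretch and look at where H4 stands between its two carbons, and at the gap between C4 and C6. 1% into the stretch of the path in which the bonds change, the electronic energy at B3LYP-D3(BJ)/def2-SVP in the gas phase stands at 10.9 kcal/mol above the complex of the two partners; C8-H4 is 1.89 Å long (bond order 0.07), C4-C6 is 2.78 Å long (0.03), C4-H4 is 1.11 Å long (0.89).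

Next I want the top. According to the calculation, the transition state comes at 29% of the stretch of the path in which the bonds change. I look at the same three bonds there. 29% into the stretch of the path in which the bonds change, the electronic energy at B3LYP-D3(BJ)/def2-SVP in the gas phase stands at 31.5 kcal/mol above the complex of the two partners; C8-H4 is 1.33 Å long (bond order 0.53), C4-C6 is 2.60 Å long (0.33), C4-H4 is 1.49 Å long (0.42).

That leaves the question about the two new bonds. In the computed structure, at the transition state, C8-H4 is further along than C4-C6. As for its character, judged by how far the bond changes have come, the transition state is central.

How many episodes are there? The computed profile settles it: along the path the bonds change in one stage.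

I move on past the top, toward the product end. What I want to see here is the carbon-carbon contact, and what is left of the link between H4 and its old carbon. 73% into the stretch of the path in which the bonds change, the electronic energy at B3LYP-D3(BJ)/def2-SVP in the gas phase stands at 7.0 kcal/mol above the complex of the two partners; C8-H4 is 1.09 Å long (bond order 0.90), C4-C6 is 2.23 Å long (0.74), C4-H4 is 2.00 Å long (0.04).

Now the height. The climb comes out as a 31.5 kcal/mol barrier in electronic energy above the complex of the two partners at B3LYP-D3(BJ)/def2-SVP in the gas phase. On the same geometries, the second method returns a 33.2 kcal/mol barrier in electronic energy above the complex of the two partners at ωB97M-V/def2-TZVP//B3LYP-D3(BJ)/def2-SVP in the gas phase.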